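`C[C:5]1=[C:6](C2CCCC2)[CH2:2][C:8](=[O:3])[CH2:1]1>>C[C:5]([C:6](C1CCCC1)=[CH2:2])=[CH2:1].[C-:8]#[O+:3]`

`CC(C)(C)[C:6]1=[C:5](C)[CH2:1][C:8](=[O:3])[CH2:2]1>>CC(C)(C)[C:6]([C:5](C)=[CH2:1])=[CH2:2].[C-:8]#[O+:3]`

Each of the two reactions drawn here, read from left to right, is a cheletropic loss of carbon monoxide from a cyclic ketone to a diene.

The one change between the two structures is the group on C6: the cyclopentyl member carries a cyclopentyl ring there, the tert-butyl member a tert-butyl group. The rest of the two drawings is identical. Each starting material is a five-membered cyclic ketone. Going round the ring from the carbonyl carbon C8, which holds O3, one meets the methylene C2, then C6, then C5, then the methylene C1, itself bonded to C8. C5 and C6 are joined by the ring double bond, and C5 bears a methyl group. In both reactions C2-C8 and C1-C8 break, and no bond forms between atoms that were apart. C8 leaves the ring with O3 as carbon monoxide. C2-C6 rises to a double bond, C5-C1 rises to a double bond, C8-O3 rises to a triple bond, and C6-C5 drops to a single bond. The changed group stands on C6, an atom that loses no bond of its own; C6 is next to C2, which loses its bond to C8. The products are carbon monoxide and an open-chain diene with C2 and C1 as its methylene ends, the methyl group on C5 and the changed group on C6.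

The level and the medium stay the same throughout: B3LYP-D3(BJ)/def2-SVP, in the gas phase; no structure is optimised anew for the other kind of energy: geometries and harmonic frequencies are those of B3LYP-D3(BJ)/def2-SVP; for either member a barrier is the height above the reactant at its lowest located minimum; which barrier is the lower is said only for gaps over 1.0 kcal/mol; a zero-point-corrected energy holds the electronic energy and the zero-point energy of the harmonic vibrations.

In electronic energy one finds a barrier of 56.4 kcal/mol for the cyclopentyl member and of 58.2 kcal/mol for the tert-butyl member; the cyclopentyl member's is the lower by 1.8 kcal/mol.

The cyclopentyl member's barrier stands at 54.2 kcal/mol and the tert-butyl member's at 56.3 kcal/mol in the zero-point-corrected energy: the two lie 2.1 kcal/mol apart, and the cyclopentyl member has the lower barrier.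

Going from electronic energy to the zero-point-corrected energy, the barrier of the cyclopentyl member moves by -2.2 kcal/mol, that of the tert-butyl member by -1.9 kcal/mol; with its sign, as the tert-butyl member's barrier less the cyclopentyl member's, the gap reads +1.8 kcal/mol and then +2.1 kcal/mol: a move of 0.3 kcal/mol.

Across 320 counted pairs of 264 reactions in this class, barriers move by 2.6 kcal/mol in the median, gaps by 0.1 kcal/mol, each taken without its sign; in eight of ten pairs the gap moves by 0.2 kcal/mol at most; of the 131 pairs whose gap is called in electronic energy, the order in the zero-point-corrected energy is the same in 125, the reverse in none and too close to call in 6; this pair is one of those counted.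

When a further pair of the class is taken up, the gap in the zero-point-corrected energy is usually found within 0.2 kcal/mol of the gap in electronic energy; against a gap's 0.1 kcal/mol, a barrier's own median move is 2.6 kcal/mol: twice as much or more; what is counted is what the change of the kind of energy does to a pair's gap, not the error of the harmonic treatment.

This pair's gap moves by 0.3 kcal/mol, beyond the allowance of 0.2 kcal/mol; the pair's order holds: the cyclopentyl member has the lower barrier in electronic energy and in the zero-point-corrected energy.

How often such an estimate holds was counted on some computed cases of the class; for further cases it may hold less often.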